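Reading off `CC[C:9](C)=[N+:7]=[N-:1].CCC[C:6]#[C:8]C>>CCC[C:6]1=[C:8](C)[N:1]=[N:7][C@@:9]1(C)CC`: C9 carries a methyl and an ethyl group, C6 a propyl group and C8 a methyl group. N1 is the terminal nitrogen of the diazo unit and N7 its middle one, bonded to C9. C9-C6 and N1-C8 are the two new bonds, C9-N7 drops to a single bond, and C6-C8 drops to a double bond. The product ring has five atoms, with C9 as a saturated carbon bearing both its alkyl groups.

As drawn, from left to right, this step is a 1,3-dipolar cycloaddition of a diazo compound to an alkyne.

The forecaster reasoned that the two alkyl groups on C9 would make the dipole a better donor. It expected that to lower the barrier relative to the parent diazo compound. The forecaster argued that the alkyl groups on the alkyne would leave its accepting orbital unactivated. It also expected the alkyne to pay for bending its linear framework. The forecaster concluded that the barrier would sit somewhat above that of a small diazo compound with an activated partner.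

The forecaster reasoned that trading pi bonds for two sigma bonds would make the step strongly downhill. It thought the saturated C9 and the quaternary centre would give some of that back. It also expected the alkyl groups on the alkyne to lose some stabilisation they enjoyed next to the triple bond. The forecaster concluded that the step would be clearly exothermic.

One saddle point can carry several barrier numbers, all correct. The convention comes before any value. The level is ωB97M-V/def2-TZVP//B3LYP-D3(BJ)/def2-SVP in the gas phase, the energies are given in electronic energy and a barrier is counted from the separated molecules, unless something else is named. The calculation finds a barrier of 15.4 kcal/mol above the separated molecules, in electronic energy at ωB97M-V/def2-TZVP//B3LYP-D3(BJ)/def2-SVP in the gas phase. The blind forecast of 23.0 kcal/mol for the barrier in electronic energy above the separated molecules at ωB97M-V/def2-TZVP//B3LYP-D3(BJ)/def2-SVP in the gas phase proved 7.6 kcal/mol too high.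

Next, the same geometries at other levels. Level after level on the same structures (the saddle point and the minima on both sides, from B3LYP-D3(BJ)/def2-SVP), the barrier in electronic energy above the separated molecules in the gas phase reads 12.5 kcal/mol at B3LYP-D3(BJ)/def2-SVP, 11.1 kcal/mol at B3LYP-D3(BJ)/6-31G(d), 17.8 kcal/mol at M06-2X/def2-TZVP, 17.5 kcal/mol at ωB97X-D/def2-TZVP and 15.4 kcal/mol at ωB97M-V/def2-TZVP. Each shift now comes against the level that made the geometries. From B3LYP-D3(BJ)/def2-SVP to B3LYP-D3(BJ)/6-31G(d)//B3LYP-D3(BJ)/def2-SVP the barrier, counted from the separated molecules, falls by 1.4 kcal/mol; both barriers are in electronic energy in the gas phase. Next, from B3LYP-D3(BJ)/def2-SVP to M06-2X/def2-TZVP//B3LYP-D3(BJ)/def2-SVP the barrier, counted from the separated molecules, rises by 5.3 kcal/mol; both barriers are in electronic energy in the gas phase. And from B3LYP-D3(BJ)/def2-SVP to ωB97X-D/def2-TZVP//B3LYP-D3(BJ)/def2-SVP the barrier, counted from the separated molecules, rises by 5.0 kcal/mol; both barriers are in electronic energy in the gas phase.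

Solvent comes in last, with two continuum models for each of two solvents. On the first solvent, at B3LYP-D3(BJ)/def2-SVP, in electronic energy, a conductor-like polarizable continuum model of acetonitrile in place of the gas phase raises the barrier, counted from the separated molecules, by 1.3 kcal/mol. With its second model, at B3LYP-D3(BJ)/def2-SVP, in electronic energy, the SMD (solvation model based on density) continuum model of acetonitrile in place of the gas phase raises the barrier, counted from the separated molecules, by 1.7 kcal/mol. For the other solvent, at B3LYP-D3(BJ)/def2-SVP, in electronic energy, a conductor-like polarizable continuum model of toluene in place of the gas phase moves the barrier, counted from the separated molecules, by 0.8 kcal/mol: the two values count as about the same. And with its second model, at B3LYP-D3(BJ)/def2-SVP, in electronic energy, the SMD (solvation model based on density) continuum model of toluene in place of the gas phase raises the barrier, counted from the separated molecules, by 1.7 kcal/mol.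

Now where the step leads. The step has a reaction energy of -53.7 kcal/mol between the minima at the two ends of the path, in electronic energy at ωB97M-V/def2-TZVP//B3LYP-D3(BJ)/def2-SVP in the gas phase. Next comes a reaction energy of -48.1 kcal/mol between the minima at the two ends of the path, in electronic energy at B3LYP-D3(BJ)/def2-SVP in the gas phase. The calculation also has a reaction energy of -59.8 kcal/mol between the separate, relaxed molecules of the two sides, in electronic energy at ωB97M-V/def2-TZVP//B3LYP-D3(BJ)/def2-SVP in the gas phase. The blind forecast of -47.0 kcal/mol for the reaction energy in electronic energy between the separate, relaxed molecules of the two sides at ωB97M-V/def2-TZVP//B3LYP-D3(BJ)/def2-SVP in the gas phase proved 12.8 kcal/mol too high.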